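How high is the barrier of the step below, and how much does that number differ from level to level on one set of structures?

The structures as drawn are `[CH:6]#[N+:5][NH-:2].COC(OC)/[CH:9]=[CH:7]/C>>COC(OC)[C@@H:9]1[CH:6]=[N:5][NH:2][C@H:7]1C`. On the left, C6 bears a single hydrogen and a triple bond to N5, which carries the positive charge. N2, joined to N5, bears a hydrogen and the negative charge. In the other molecule, C9 bears a hydrogen and a carbon with two methoxy groups, while C7 bears a hydrogen and a methyl group. C9 and C7 share a double bond. As drawn, from left to right, this step is a 1,3-dipolar cycloaddition of a nitrile imine to an alkene.

Two bonds form: C6-C9 and N2-C7. C9-C7 drops to a single bond. C6-N5 is drawn triple on the left and double on the right. The product holds a ring of five atoms. At the saddle point, the reacting atoms form a ring of five atoms.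

The saddle point and the minima on both sides were optimised at B3LYP-D3(BJ)/def2-SVP, and every other level is a single point on those structures. What does each of the other levels do to the barrier of this saddle point? How high is the barrier at each level, and what reaction energy goes with it? Unless something else is named, barriers are counted from the separated molecules and given in electronic energy, in the gas phase, at B3LYP-D3(BJ)/def2-SVP.

Begin with the level that changes the basis set alone: in electronic energy in the gas phase, the change from B3LYP-D3(BJ)/def2-SVP to B3LYP-D3(BJ)/6-31G(d)//B3LYP-D3(BJ)/def2-SVP moves the barrier, counted from the separated molecules, by 0.9 kcal/mol: the two values count as about the same. Next, on the same basis set, comes another functional: in electronic energy in the gas phase, the change from B3LYP-D3(BJ)/def2-SVP to PBE0-D3(BJ)/def2-SVP//B3LYP-D3(BJ)/def2-SVP moves the barrier, counted from the separated molecules, by 0.4 kcal/mol: the two values count as about the same. The remaining level changes both functional and basis set: in electronic energy in the gas phase, the change from B3LYP-D3(BJ)/def2-SVP to ωB97M-V/def2-TZVP//B3LYP-D3(BJ)/def2-SVP raises the barrier, counted from the separated molecules, by 3.8 kcal/mol.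

Now the barriers themselves, in the same order, beginning from the geometry's own level. For this saddle point the calculation has a barrier that comes to 2.8 kcal/mol in electronic energy above the separated molecules at B3LYP-D3(BJ)/def2-SVP in the gas phase.

Next in the order stands a barrier that comes to 1.9 kcal/mol in electronic energy above the separated molecules at B3LYP-D3(BJ)/6-31G(d)//B3LYP-D3(BJ)/def2-SVP in the gas phase. Beside it, from the other starting point, stands a barrier that comes to 10.5 kcal/mol in electronic energy above the complex of the two partners at B3LYP-D3(BJ)/6-31G(d)//B3LYP-D3(BJ)/def2-SVP in the gas phase. One caution: in a basis of this size each partner borrows the other's basis functions once the two are close, which lowers the complex and the transition state by a few kcal/mol against the separated molecules (basis-set superposition).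

The third entry is a barrier that comes to 2.4 kcal/mol in electronic energy above the separated molecules at PBE0-D3(BJ)/def2-SVP//B3LYP-D3(BJ)/def2-SVP in the gas phase. The saddle point then closes the series with a barrier that comes to 6.6 kcal/mol in electronic energy above the separated molecules at ωB97M-V/def2-TZVP//B3LYP-D3(BJ)/def2-SVP in the gas phase.

The reaction energies come in the same order of levels. The structures on both sides give a -65.7 kcal/mol reaction energy in electronic energy between the separate, relaxed molecules of the two sides at B3LYP-D3(BJ)/def2-SVP in the gas phase. Next stands a -67.1 kcal/mol reaction energy in electronic energy between the separate, relaxed molecules of the two sides at B3LYP-D3(BJ)/6-31G(d)//B3LYP-D3(BJ)/def2-SVP in the gas phase. Then comes a -74.9 kcal/mol reaction energy in electronic energy between the separate, relaxed molecules of the two sides at PBE0-D3(BJ)/def2-SVP//B3LYP-D3(BJ)/def2-SVP in the gas phase. The series ends with a -70.4 kcal/mol reaction energy in electronic energy between the separate, relaxed molecules of the two sides at ωB97M-V/def2-TZVP//B3LYP-D3(BJ)/def2-SVP in the gas phase.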